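`CC(C)C[S@:4]([CH2:7][CH:9]=[CH2:6])=[O:5]>>CC(C)C[S:4][O:5][CH2:6][CH:9]=[CH2:7]`

`COC(=O)c1ccc([S@:4]([CH2:7][CH:9]=[CH2:6])=[O:5])cc1>>COC(=O)c1ccc([S:4][O:5][CH2:6][CH:9]=[CH2:7])cc1`

Read from left to right, both reactions drawn here are of one class: each is a [2,3]-sigmatropic rearrangement of an allylic sulfoxide or selenoxide (the Mislow-Evans type).

The isobutyl member and the 4-(methoxycarbonyl)phenyl member share one reacting unit: an allyl group on the sulfinyl sulfur S4. In each reactant, S4 carries the oxygen O5, drawn with a double bond, and the allyl methylene carbon C7; C7 is bonded to the methine carbon C9, and C9 carries a double bond to the terminal methylene carbon C6. S4 also bears a third substituent and is drawn as a stereocentre. The reacting atoms are S4, O5, C6, C9 and C7 in both reactions, and at the transition state they form a ring of five atoms. In the same step the C6-O5 bond forms and the C7-S4 bond breaks. C6-C9 drops to a single bond, C9-C7 rises to a double bond, and S4-O5 drops to a single bond. The one group that is changed is the third substituent, which sits directly on S4, an atom of the bond that breaks. In the isobutyl member it is the isobutyl group, attached through its methylene carbon, with the branch at the next carbon. In the 4-(methoxycarbonyl)phenyl member it is a benzene ring attached directly to S4, with a methyl ester group at the ring position para to S4. Each product keeps that group on S4; S4 is singly bonded to O5, and O5 to C6 of an allyl group whose double bond lies between C9 and C7.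

For either member a barrier is the height above the reactant at its lowest located minimum; which barrier is the lower is said only for gaps over 1.0 kcal/mol; the level B3LYP-D3(BJ)/def2-SVP and the gas phase apply to every barrier here; no structure is optimised anew for the other kind of energy: geometries and harmonic frequencies are those of B3LYP-D3(BJ)/def2-SVP; 298.15 K and 1 atm, ideal gas, are the conditions of the free energies. In electronic energy the calculation gives 13.0 kcal/mol for the isobutyl member and 10.9 kcal/mol for the 4-(methoxycarbonyl)phenyl member: the two lie 2.1 kcal/mol apart, and the 4-(methoxycarbonyl)phenyl member has the lower barrier. In free energy, the isobutyl member has a barrier of 13.3 kcal/mol and the 4-(methoxycarbonyl)phenyl member one of 11.5 kcal/mol; between the two lies a gap of 1.8 kcal/mol, the 4-(methoxycarbonyl)phenyl member being the lower. With the change of the kind of energy the isobutyl member's barrier moves by +0.3 kcal/mol and the 4-(methoxycarbonyl)phenyl member's by +0.6 kcal/mol; the 4-(methoxycarbonyl)phenyl member's barrier less the isobutyl member's makes a gap of -2.1 kcal/mol before the change and of -1.8 kcal/mol after, a move of 0.3 kcal/mol. Among 156 counted pairs that 125 reactions of the class form, the same change of the kind of energy moves a barrier by 0.3 kcal/mol in the median and a pair's gap by 0.4 kcal/mol, sizes without sign; eight of ten gaps move by 0.9 kcal/mol or less; 86 of the pairs have a gap that is called in electronic energy: in free energy the order is kept in 76 of these, turned round in none and too close to call in 10; the count takes in this pair too. For a further pair of this class, the gap in electronic energy carries over to free energy as it is, within 0.9 kcal/mol in eight cases of ten; a barrier's own median move, 0.3 kcal/mol, does not exceed a gap's 0.4 kcal/mol; what is counted is what the change of the kind of energy does to a pair's gap, not the error of the harmonic treatment. With 0.3 kcal/mol, the move of this pair's gap lies within the allowance of 0.9 kcal/mol; and the order stands: the lower barrier is the 4-(methoxycarbonyl)phenyl member's in electronic energy and in free energy.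

How often such an estimate holds was counted on some computed cases of the class; for further cases it may hold less often.

The electronic barriers are better taken from ωB97M-V/def2-TZVP, which on the same geometries gives 25.4 kcal/mol for the isobutyl member and 23.9 kcal/mol for the 4-(methoxycarbonyl)phenyl member.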